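Read as drawn, `C[C:5](C)=[S+:8][O-:6].C[Si](C)(C)[C:7]#[CH:3]>>C[Si](C)(C)[C:7]1=[CH:3][O:6][S:8][C:5]1(C)C` has two methyl groups on C5 and a trimethylsilyl group on C7, while C3 carries one hydrogen.

The step drawn here, read from left to right, is a 1,3-dipolar cycloaddition of a sulfine (a thiocarbonyl oxide) to an alkyne.

Two molecules stand on the left. The sulfine `C[C:5](C)=[S+:8][O-:6]` has the chain C5, S8, O6, with a double bond between C5 and S8, a formal positive charge on S8 and a formal negative charge on O6. Its partner `[CH:3]#[C:7][Si](C)(C)C` is a terminal alkyne, and its triple bond C7-C3 joins the silicon-bearing carbon to the terminal carbon. One molecule stands on the right, `C[C:5]1(C)[S:8][O:6][CH:3]=[C:7]1[Si](C)(C)C`, whose ring has five atoms, read round as C7, C3, O6, S8 and C5. Two bonds form. C5-C7 forms between the sulfine carbon and the silicon-bearing alkyne carbon, and O6-C3 forms between the sulfine oxygen and the terminal alkyne carbon. C5-S8 drops to a single bond. C7-C3, a triple bond in the alkyne, is drawn as a double bond in the ring. The drawing of the product has no formal charges on S8 and O6. No pair of atoms bonded on the left comes apart on the right.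

In this class two molecules become one; a reaction energy here is the product side's energy less the reactant side's, taken between the separate, relaxed molecules of the two sides; a single level serves throughout, B3LYP-D3(BJ)/def2-SVP in the gas phase, for geometries and harmonic frequencies too; free energies are for ideal gases at 298.15 K, each species at 1 atm.

This step has an electronic reaction energy of -54.8 kcal/mol; in free energy it stands at -36.9 kcal/mol: a correction of +17.9 kcal/mol.

The entropy term alone comes to +14.5 kcal/mol: the product is one molecule where two moved and turned freely, and that motion is now vibration; the remaining +3.4 kcal/mol of the correction comes from zero-point energy and thermal enthalpy.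

Over 22,021 computed steps of every class in which two molecules become one (up to 28 non-hydrogen atoms), around a median of +18.1 kcal/mol, four in five of the corrections lie from +16.1 kcal/mol to +19.7 kcal/mol; without a class to go by, the estimate is the electronic reaction energy plus 18.1 kcal/mol, give or take 2.0 kcal/mol. The margin is too narrow for some kinds of joining, though, whose correction is only about 15 kcal/mol.

Set apart as this class, 679 counted steps show a median correction of +17.8 kcal/mol, with +16.3 kcal/mol to +19.2 kcal/mol for four in five; the step told here stands inside that range.

To estimate the reaction energy in free energy of a further step of this class, add 17.8 kcal/mol to its electronic reaction energy and allow 1.5 kcal/mol, that range's farthest reach from its median; it is the correction's spread that the margin measures: how accurate the reaction energy is at this level is another matter.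

For this step the coarser estimate is -36.7 kcal/mol, the computed value -36.9 kcal/mol: 0.2 kcal/mol away, inside the coarser rule's margin of 2.0 kcal/mol.

With the class's median instead, -54.8 kcal/mol plus 17.8 kcal/mol makes -37.0 kcal/mol, 0.1 kcal/mol away from the computed -36.9 kcal/mol, inside the class's margin of 1.5 kcal/mol; on this step the class's rule is the closer of the two. A basis as small as def2-SVP describes oxidised sulfur poorly. With the geometries unchanged, a better level, ωB97M-V/def2-TZVP, gives this step an electronic reaction energy of -42.3 kcal/mol.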